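In `[CH:1]#[N+:4][CH2-:9]` the terminal carbon C1 carries one hydrogen and is triply bonded to N4, the atom with the formal positive charge. The other neighbour of N4 is C9, a methylene carbon with the formal negative charge. In `C=CC[CH:8]=[CH2:6]` the reacting double bond joins C8 to C6: C6 is a methylene end, and C8 carries one hydrogen and an allyl group. The whole step is `[CH:1]#[N+:4][CH2-:9].C=CC[CH:8]=[CH2:6]>>C=CC[C@@H:8]1[CH2:9][N:4]=[CH:1][CH2:6]1`. The step drawn here, read from left to right, is a 1,3-dipolar cycloaddition of a nitrile ylide to an alkene. C1-C6 forms and C9-C8 forms in the same step, while C6-C8 drops to a single bond. The atoms C1, N4, C9, C8 and C6 make up the five-membered ring of the product, with a carbon-nitrogen double bond between N4 and C1. The allyl group stays on C8, its own double bond untouched.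

The saddle point and the minima on both sides were optimised at B3LYP-D3(BJ)/def2-SVP, and every other level here is a single point on those structures. How high is the barrier to making these two bonds, and by how much does that number differ between levels? What does the reaction energy come to at each level? The setting, unless another is named: electronic energy, B3LYP-D3(BJ)/def2-SVP, the gas phase, with a barrier measured from the separated molecules.

The level that shares its basis set with the geometry's own comes first. With B3LYP-D3(BJ)/def2-SVP as the reference, B3LYP/def2-SVP//B3LYP-D3(BJ)/def2-SVP gives a barrier, counted from the separated molecules, that is 5.7 kcal/mol higher, in electronic energy in the gas phase. The next level has a functional and a basis set of its own. With B3LYP-D3(BJ)/def2-SVP as the reference, M06-2X/6-31G(d)//B3LYP-D3(BJ)/def2-SVP moves the barrier, counted from the separated molecules, by no more than 0.2 kcal/mol, in electronic energy in the gas phase: the two values count as about the same. As for the barriers themselves, one set of structures, the saddle point and the minima on both sides as optimised at B3LYP-D3(BJ)/def2-SVP, gives a barrier in electronic energy above the separated molecules in the gas phase of 5.3 kcal/mol at B3LYP-D3(BJ)/def2-SVP, 11.0 kcal/mol at B3LYP/def2-SVP and 5.5 kcal/mol at M06-2X/6-31G(d).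

The remaining question concerns the two ends of the path, the separated reactants and the ring product. The step as drawn has a reaction energy that comes to -71.4 kcal/mol in electronic energy between the separate, relaxed molecules of the two sides at B3LYP-D3(BJ)/def2-SVP in the gas phase. Next comes a reaction energy that comes to -64.5 kcal/mol in electronic energy between the separate, relaxed molecules of the two sides at B3LYP/def2-SVP//B3LYP-D3(BJ)/def2-SVP in the gas phase. The third level gives a reaction energy that comes to -82.0 kcal/mol in electronic energy between the separate, relaxed molecules of the two sides at M06-2X/6-31G(d)//B3LYP-D3(BJ)/def2-SVP in the gas phase.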